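A: Start with the drawn reactant, `CN(C)[C:6](=[CH2:4])[O:9][CH2:2]/[CH:5]=[CH:8]/C(N)=O`. C6 carries a dimethylamino group, the methylene C4 and the oxygen O9. O9 is tied to the methylene C2, and C2 leads through C5 to C8, which bears a primary amide group.

B: And which bonds must change to reach `CN(C)[C:6]([CH2:4][C@H:8](C(N)=O)[CH:5]=[CH2:2])=[O:9]`?

A: C4-C8 forms and O9-C2 breaks. C6-O9 rises to a double bond, and so does C2-C5. C4-C6 drops to a single bond, as does C5-C8. At the transition state the reacting atoms form a ring of six atoms, in a chair shape.

B: What would one expect for the height, from the structures alone?

A: The forecaster reasoned that the dimethylamino group on C6 donates into the C4-C6 double bond and should make C4 nucleophilic. It reasoned that the amide on C8 acts as an acceptor, so that bond making and bond breaking would both be helped. The forecaster expected a barrier under that of an unsubstituted allyl vinyl ether.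

B: And the energy of the reaction as a whole?

A: The forecaster argued that a weak pi bond and an allylic carbon-oxygen bond would be traded for a carbon-carbon single bond and a strong amide carbonyl. Against that it expected a cost from lost conjugation at C8 and from a vinyl group with fewer substituents. The forecaster concluded that the reaction should run clearly downhill.

B: Then fix the convention.

A: Here energies are given in electronic energy at ωB97M-V/def2-TZVP//B3LYP-D3(BJ)/def2-SVP in the gas phase, unless something else is named, and a barrier is counted from the reactant at its lowest located minimum. The saddle point stands at a barrier in electronic energy above the reactant at its lowest located minimum at ωB97M-V/def2-TZVP//B3LYP-D3(BJ)/def2-SVP in the gas phase that comes to 25.3 kcal/mol.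

B: Set against the estimate?

A: The blind forecast of 22.0 kcal/mol for the barrier in electronic energy above the reactant at its lowest located minimum at ωB97M-V/def2-TZVP//B3LYP-D3(BJ)/def2-SVP in the gas phase lies 3.3 kcal/mol under the calculated value. For the two sides, the calculation finds a reaction energy in electronic energy between the separate, relaxed molecules of the two sides at ωB97M-V/def2-TZVP//B3LYP-D3(BJ)/def2-SVP in the gas phase that comes to -34.8 kcal/mol.

B: The verdict there?

A: The blind forecast of -18.0 kcal/mol for the reaction energy in electronic energy between the separate, relaxed molecules of the two sides at ωB97M-V/def2-TZVP//B3LYP-D3(BJ)/def2-SVP in the gas phase lies 16.8 kcal/mol over the calculated value.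

B: Now the kinds of energy, one by one.

A: Zero-point energy is the vibrational energy that a molecule keeps even in its lowest vibrational state. Adding it yields a barrier in electronic energy with zero-point energy above the reactant at its lowest located minimum at ωB97M-V/def2-TZVP//B3LYP-D3(BJ)/def2-SVP in the gas phase that comes to 24.3 kcal/mol. Next, going from electronic energy to enthalpy at B3LYP-D3(BJ)/def2-SVP in the gas phase lowers the barrier, counted from the reactant at its lowest located minimum, by 1.3 kcal/mol. For the harmonic treatment, going from electronic energy to free energy (harmonic, 1 atm) at B3LYP-D3(BJ)/def2-SVP in the gas phase moves the barrier, counted from the reactant at its lowest located minimum, by 0.3 kcal/mol, which counts as about the same.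

B: With the low modes treated after Grimme, and the other standard state?

A: That version is a barrier in free energy (low modes after Grimme, 1 M) above the reactant at its lowest located minimum at ωB97M-V/def2-TZVP//B3LYP-D3(BJ)/def2-SVP in the gas phase that comes to 25.1 kcal/mol.

B: From where else is the climb counted?

A: From the end of the path itself, with a barrier in electronic energy above the minimum at the reactant end of the path at ωB97M-V/def2-TZVP//B3LYP-D3(BJ)/def2-SVP in the gas phase that comes to 23.7 kcal/mol.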